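`O=[C:6]1[O:1][CH2:9][CH:3]=[CH:7][C@H:5]1C1CC1`

Six bonds to account for, C5-C6, C9-O1, C5-C7, C3-C9, O1-C6 and C7-C3, all in one line: `O=[C:6]1[O:1][CH2:9][CH:3]=[CH:7][C@H:5]1C1CC1>>O=[C:6]=[O:1].C1CC1/[CH:5]=[CH:7]/[CH:3]=[CH2:9]`. The step drawn here, read from left to right, is a retro-hetero-Diels-Alder loss of carbon dioxide from a 3,6-dihydro-2-pyranone to a diene.

The reactant, `O=[C:6]1[O:1][CH2:9][CH:3]=[CH:7][C@H:5]1C1CC1`, is a six-membered ring with C6, O1, C9, C3, C7 and C5 in that order around it. C6 is the carbonyl carbon of a cyclic ester: it carries the exocyclic oxygen and is bonded to the ring oxygen O1. O1 is bonded to C9, a methylene carbon. C9 is attached to C3, and C3 and C7 share the ring's one carbon-carbon double bond, each of them bearing one hydrogen. C5 is bonded to both C7 and C6, and it is the substituted atom: a stereocentre bearing one hydrogen and a cyclopropyl group. The three-membered ring stays outside the bonds that change.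

Two bonds break, C5-C6 and C9-O1. These are the two ring bonds that hold the C6-O1 unit to the four-carbon chain of C5, C7, C3 and C9. The products are `O=[C:6]=[O:1]` and `[CH2:9]=[CH:3]/[CH:7]=[CH:5]/C1CC1`. In carbon dioxide, O1-C6 rises to a double bond, and C6 now carries two doubly bonded oxygens. In the diene, C5-C7 and C3-C9 each rise to a double bond and C7-C3 drops to a single bond. The C5-C7 double bond is drawn trans, C5 keeps the cyclopropyl group and is a stereocentre no more, and C9 is a methylene end.

The geometries come from B3LYP-D3(BJ)/def2-SVP; the barriers, electronic energies in the gas phase, count from the reactant at its lowest located minimum. At B3LYP-D3(BJ)/def2-SVP this step's barrier is 38.8 kcal/mol, at B3LYP-D3(BJ)/def2-TZVP 36.3 kcal/mol: a move by -2.5 kcal/mol. Over 476 steps of the class, computed alike, that change has a median of -2.9 kcal/mol; its middle eight tenths run from -3.5 kcal/mol to -2.3 kcal/mol: this step lies inside that span. In eight of ten or more of these steps the class's median, added to the barrier at B3LYP-D3(BJ)/def2-SVP, gave the barrier at B3LYP-D3(BJ)/def2-TZVP to within 0.6 kcal/mol: on a next step of the class computed alike allow for that much. This step's own sum, 35.9 kcal/mol, misses its barrier at B3LYP-D3(BJ)/def2-TZVP by 0.4 kcal/mol: within the allowance.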